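Across `Clc1ccccc1[N+:1]([CH-:6][CH:3]=[CH2:2])=[CH2:8]>>Clc1ccccc1[N:1]1[CH:6]=[CH:3][CH2:2][CH2:8]1`, C8-C2 forms between two methylene ends, C6-C3 rises to a double bond, and N1-C8 and C3-C2 each drop to a single bond. The reactant has an open-chain part with two formal charges, positive on N1 and negative on C6. Three carbons are bonded to N1. C8 is one of them, a methylene carbon joined to N1 by a double bond. C6 is the second; it bears one hydrogen and is the link from N1 to a vinyl group made up of C3 and its terminal methylene carbon C2. The third is a carbon of a benzene ring, and the ring carbon next to it carries a chlorine atom. C8 and C2 carry no group other than their two hydrogens. The product is a neutral molecule with a new five-membered ring, and that ring holds the nitrogen. In it, N1 and C6 bear no formal charge, and C2 and C8 are ring neighbours.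

The numbers of 35 reactions of our own computing, each, as drawn, a 1,5-electrocyclisation of a C-vinyl azomethine ylide, stand together on a card (a summary in numbers, counted over reactions of one class) of this reaction's class; these reactions all start from an azomethine ylide with a CH2 end, a vinyl group as the only group on its other carbon and a carbon group other than methyl on nitrogen. Energies are electronic energies at ωB97M-V/def2-TZVP//B3LYP-D3(BJ)/def2-SVP in the gas phase; a barrier counts from the minimum at the reactant end of the path. The barriers on the card centre on a median of 8.1 kcal/mol and, for eight of ten, stay between 7.6 kcal/mol and 9.4 kcal/mol. As an estimate for a member left out, the median of the others has a mean absolute error of 0.8 kcal/mol; for 89% of the members it lies within two kcal/mol. For this reaction the estimate, the median of the other members, is 8.1 kcal/mol. Calculated, this reaction's barrier is 8.7 kcal/mol. This barrier lies inside the span in which eight of ten of the card's barriers lie. The estimate missed by 0.6 kcal/mol, too low; that is smaller than the card's mean error of 0.8 kcal/mol. At the saddle point, the card has C8-C2 between 2.46 Å and 2.52 Å in eight of ten reactions and estimates 2.49 Å; calculated: 2.50 Å.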